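`CC(C)/[N:9]=[CH:6]/[O:8][C:5](C)=O>>CC(C)[N:9]([C:5](C)=O)[CH:6]=[O:8]`

`COC(OC)/[N:9]=[CH:6]/[O:8][C:5](C)=O>>COC(OC)[N:9]([CH:6]=[O:8])[C:5](C)=O`

Read from left to right, both reactions drawn here are of one class: each is a Mumm rearrangement.

The two structures differ at a single place, the group on N9. In the isopropyl member N9 carries a carbon bearing two methyl groups and a hydrogen; in the dimethoxymethyl member it carries a carbon bearing two methoxy groups and a hydrogen. Each reactant is an open chain in which N9 is double-bonded to C6, C6 carries one hydrogen and is single-bonded to O8, and O8 is bonded to C5, the carbonyl carbon of an acetyl group. In both reactions the new bond N9-C5 forms and O8-C5 breaks, so the acetyl group ends up on nitrogen in place of oxygen. In the same step C6-O8 rises to a double bond and C6-N9 drops to a single bond. N9 is an atom that gains a bond, and the changed group stands directly on it, with its own bonds drawn alike on both sides of the reaction. Each product is an imide: N9 holds the acetyl group through C5, a formyl group through C6, and the isopropyl or dimethoxymethyl group.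

Every barrier below is computed at B3LYP-D3(BJ)/def2-SVP in the gas phase; for either member a barrier is the height above the reactant at its lowest located minimum; the geometries come from B3LYP-D3(BJ)/def2-SVP for both kinds of energy, the harmonic frequencies from the same level; a gap is called only where it is larger than 1.0 kcal/mol; the free energies are for 298.15 K, each molecule taken as an ideal gas at 1 atm. In electronic energy the calculation gives 23.5 kcal/mol for the isopropyl member and 21.5 kcal/mol for the dimethoxymethyl member; the gap is 2.0 kcal/mol, and the lower barrier is the dimethoxymethyl member's. The isopropyl member's barrier stands at 23.4 kcal/mol and the dimethoxymethyl member's at 22.2 kcal/mol in free energy; the gap is 1.2 kcal/mol, and the lower barrier is the dimethoxymethyl member's. Between electronic energy and free energy the two barriers move by -0.1 kcal/mol (the isopropyl member) and +0.7 kcal/mol (the dimethoxymethyl member); with its sign, as the dimethoxymethyl member's barrier less the isopropyl member's, the gap reads -2.0 kcal/mol and then -1.2 kcal/mol: a move of 0.8 kcal/mol. Taking the counted pairs of the class together, 141 pairs of 117 reactions, the same change of the kind of energy moves a barrier by 0.3 kcal/mol in the median and a pair's gap by 0.3 kcal/mol, sizes without sign; eight of ten gaps move by 0.6 kcal/mol or less; counted over the 74 pairs whose gap is called in electronic energy: the same order in free energy in 69, the other order in none, too close to call in 5; this pair is among those counted. Should a further pair of this class come up, the estimate of the gap in free energy is the gap in electronic energy, to within 0.6 kcal/mol in eight cases of ten; a barrier's own median move, 0.3 kcal/mol, does not exceed a gap's 0.3 kcal/mol; these numbers leave aside how near the harmonic treatment comes to the truth. This pair's gap moves by 0.8 kcal/mol, beyond the allowance of 0.6 kcal/mol; the order of the two holds, with the dimethoxymethyl member the lower in electronic energy as in free energy.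

How often such an estimate holds was counted on some computed cases of the class; for further cases it may hold less often.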